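`C=C[C:7]#[N+:4][O-:5].C/[N:3]=[CH:1]/CC(F)(F)F`

Which of the bonds C7-N3, O5-C1, C7-N4 and N3-C1 are made, which are broken, and what does each reacting atom carry in `C=C[C:7]#[N+:4][O-:5].C/[N:3]=[CH:1]/CC(F)(F)F>>C=C[C:7]1=[N:4][O:5][C@@H:1](CC(F)(F)F)[N:3]1C`?

As drawn, from left to right, this step is a 1,3-dipolar cycloaddition of a nitrile oxide to an imine.

Two bonds form: C7-N3 and O5-C1. All atoms of both molecules stay in the product, and none of the drawn bonds breaks outright: C7-N4 drops to a double bond, and N3-C1 drops to a single bond.

The first molecule, `C=C[C:7]#[N+:4][O-:5]`, is a nitrile oxide with a vinyl group on its carbon. Its reacting chain runs from C7 through N4 to O5. C7 is joined to N4 by a triple bond, N4 bears the formal positive charge, and O5, joined to N4 by a single bond, bears the formal negative charge. The vinyl group on C7 takes part in none of the bonds that change.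

The second molecule, `C/[N:3]=[CH:1]/CC(F)(F)F`, is an imine with a double bond between N3 and C1. N3 bears a methyl group. C1 bears one hydrogen and a methylene group, and that methylene group carries the trifluoromethyl group.

The reaction as drawn joins C7 of the nitrile oxide to the imine nitrogen N3, and O5 to the imine carbon C1.

The product, `C=C[C:7]1=[N:4][O:5][C@@H:1](CC(F)(F)F)[N:3]1C`, holds a new ring of five atoms, C7, N4, O5, C1 and N3, and it has no formal charges. In this ring C7 bears the vinyl group and a double bond to N4, N3 bears the methyl group, and C1 bears the hydrogen and the methylene group and is a stereocentre, drawn with one defined configuration.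

Both barriers count from the separated molecules, at B3LYP-D3(BJ)/def2-SVP in the gas phase, with geometries and harmonic frequencies of that level; in this class two molecules meet at the saddle point. Added here is the change in zero-point energy, the energy that a molecule's vibrations keep even at absolute zero. A correction of +1.0 kcal/mol leads from 4.6 kcal/mol in electronic energy to 5.6 kcal/mol with zero-point energy. 57 reactions counted for the class: a median correction of +0.8 kcal/mol, four in five between +0.5 kcal/mol and +1.4 kcal/mol. What to try on a further reaction of the class: add 0.8 kcal/mol, allow a margin of 0.6 kcal/mol; at least four cases in five stayed inside that. Here: 5.4 kcal/mol by the sum, 5.6 kcal/mol by the calculation: 0.2 kcal/mol apart, inside the margin.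

How often such an estimate holds was counted on some computed cases of the class; for further cases it may hold less often.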